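The bonds to make in `COC(=O)[C:2]#[N+:1][N-:3]C.C[C:4]#[C:7]c1ccoc1>>COC(=O)[c:2]1[n:1][n:3](C)[c:7](-c2ccoc2)[c:4]1C` are C2-C4 and N3-C7, and the drawing shows none that breaks. C2 carries the ester group and is triple-bonded to N1, which bears a positive formal charge. N3 bears the negative formal charge and a methyl group. On the other partner, C4 carries a methyl group and C7 the furan ring, with a triple bond between these two carbons. The new bond C2-C4 joins the ester-bearing carbon to the methyl-bearing alkyne carbon, and the new bond N3-C7 joins the methylated nitrogen to the furan-bearing alkyne carbon. In the product, C2, N1, N3, C7 and C4 make up a five-membered ring. The step drawn here, read from left to right, is a 1,3-dipolar cycloaddition of a nitrile imine to an alkyne. At the transition state the reacting atoms form a ring of five atoms.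

What number deserves the name of the barrier of this step? To which kind of energy does it belong, and from which starting point is it counted? Here the level is ωB97M-V/def2-TZVP//B3LYP-D3(BJ)/def2-SVP in the gas phase, energies are told in electronic energy and a barrier is measured from the separated molecules, save where something else is named. On that convention the saddle point carries a barrier of 8.9 kcal/mol in electronic energy above the separated molecules at ωB97M-V/def2-TZVP//B3LYP-D3(BJ)/def2-SVP in the gas phase.

Zero-point energy is the vibrational energy that a molecule keeps even in its lowest vibrational state. Its inclusion brings a barrier of 9.7 kcal/mol in electronic energy with zero-point energy above the separated molecules at ωB97M-V/def2-TZVP//B3LYP-D3(BJ)/def2-SVP in the gas phase. Enthalpy is the next kind of energy, and there the calculation reports a barrier of 9.3 kcal/mol in enthalpy above the separated molecules at ωB97M-V/def2-TZVP//B3LYP-D3(BJ)/def2-SVP in the gas phase. Free energy comes next, and its harmonic form comes to a barrier of 23.7 kcal/mol in free energy (harmonic, 1 atm) above the separated molecules at ωB97M-V/def2-TZVP//B3LYP-D3(BJ)/def2-SVP in the gas phase. Going from electronic energy to free energy (harmonic, 1 atm) at B3LYP-D3(BJ)/def2-SVP in the gas phase raises the barrier, counted from the separated molecules, by 14.8 kcal/mol. For the low modes, a second treatment gives a barrier of 24.0 kcal/mol in free energy (low modes after Grimme, 1 atm) above the separated molecules at ωB97M-V/def2-TZVP//B3LYP-D3(BJ)/def2-SVP in the gas phase. The standard state is the remaining choice. With the other standard state, the harmonic form comes to a barrier of 21.8 kcal/mol in free energy (harmonic, 1 M) above the separated molecules at ωB97M-V/def2-TZVP//B3LYP-D3(BJ)/def2-SVP in the gas phase. The low-mode treatment then stands at a barrier of 22.1 kcal/mol in free energy (low modes after Grimme, 1 M) above the separated molecules at ωB97M-V/def2-TZVP//B3LYP-D3(BJ)/def2-SVP in the gas phase.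

All of these barriers start from the separated molecules. Where else can the count begin? The two partners also form a complex, and that minimum at the reactant end of the path is a second zero. Counted from it, the saddle point carries a barrier of 13.3 kcal/mol in electronic energy above the complex of the two partners at ωB97M-V/def2-TZVP//B3LYP-D3(BJ)/def2-SVP in the gas phase. The free-energy counterpart is a barrier of 14.9 kcal/mol in free energy (low modes after Grimme, 1 M) above the complex of the two partners at ωB97M-V/def2-TZVP//B3LYP-D3(BJ)/def2-SVP in the gas phase. How far apart do the two zeros lie? Counted from the complex of the two partners the barrier in electronic energy at B3LYP-D3(BJ)/def2-SVP in the gas phase is 6.9 kcal/mol higher than counted from the separated molecules. The depth of the complex is no sharp number here: in a double-zeta basis close partners borrow each other's basis functions, and that lowers both the complex and the transition state by a few kcal/mol against the separated molecules.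

Where does the step lead? Both new bonds stand in the ring of the product. The step has a reaction energy of -109.0 kcal/mol in electronic energy between the minima at the two ends of the path at ωB97M-V/def2-TZVP//B3LYP-D3(BJ)/def2-SVP in the gas phase. The same path has a reaction energy of -103.7 kcal/mol in electronic energy between the minima at the two ends of the path at B3LYP-D3(BJ)/def2-SVP in the gas phase.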